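A: Start with the drawing. The reactant `C1N[C@H]1[C@H]1CN1` is two three-membered rings, one nitrogen and two carbons apiece, joined through their substituted carbons. Both nitrogens carry a hydrogen.

B: And the labelled version?

A: `C1N[C@H]1[C@@H]1[NH:2][CH2:3]1`. The labels sit in one ring only. N2 is that ring's nitrogen, C3 is its methylene carbon, and H3 is a hydrogen on C3. N2 and C3 are directly bonded.

B: What does the product look like?

A: `C1N[C@H]1[C@@H]1[NH2+:2][CH-:3]1`. H3 has gone over to the neighbouring atom. C3-H3 breaks and N2-H3 forms. As drawn, N2 now holds two hydrogens and a positive formal charge, and C3 keeps one hydrogen and a negative formal charge. Both rings stay closed in the drawing, and the unlabelled ring is untouched.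

B: So the hydrogen moves between two atoms that are already bonded. What shape does that leave for the saddle point?

A: The reacting atoms N2, C3 and H3 form a ring of three atoms there. On its position along the path, this is a central transition state.

B: How high is the climb? Give me the convention before the number.

A: Here it is: unless something else is named, an energy here is an electronic energy at ωB97M-V/def2-TZVP on geometries from B3LYP-D3(BJ)/def2-SVP in the gas phase, and a barrier is counted from the minimum at the reactant end of the path. For this hydrogen shift the optimised path has a 66.5 kcal/mol barrier in electronic energy above the minimum at the reactant end of the path at ωB97M-V/def2-TZVP//B3LYP-D3(BJ)/def2-SVP in the gas phase.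

B: And where does the charge-separated product end up?

A: The other end of the path lies at a reaction energy of 50.4 kcal/mol in electronic energy between the minima at the two ends of the path at ωB97M-V/def2-TZVP//B3LYP-D3(BJ)/def2-SVP in the gas phase.

B: Now step back. What could one have said about the barrier with only related reactions in hand? Which reactions count as related?

A: That needs a definition and a sample.

The class is defined by the bonds that form and break (N2-H3 forms, and C3-H3 breaks), by one reactant molecule and by the data set of Grambow, Pattanaik and Green, computed anew at B3LYP-D3(BJ)/def2-SVP; nothing else is shared by rule. The numbers of the class are counted over 52 of the reactions of this class from the data set of Grambow, Pattanaik and Green that we have computed anew, drawn by lot, each with a path of our own that joins its two ends.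

B: What is the anchor, then?

A: The count yields a median barrier of the class of 69.9 kcal/mol in electronic energy above the minimum at the reactant end of the path. Toward the upper end of the spread stands a 90th-percentile barrier of the class of 83.9 kcal/mol. For the energy between the two ends there is a median reaction energy of the class of 50.1 kcal/mol in electronic energy.

B: That median includes our case. How does the card do when this reaction is taken out?

A: Put to that test, the class card's estimate of 70.0 kcal/mol for the barrier in electronic energy above the minimum at the reactant end of the path at ωB97M-V/def2-TZVP//B3LYP-D3(BJ)/def2-SVP in the gas phase, made without this reaction, came out 3.5 kcal/mol too high.

B: How good is such an estimate across the sample?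

A: The same leave-out procedure returns a mean absolute error of 6.9 kcal/mol for the card's own estimate of the barrier in electronic energy (the median of the other members), each member left out in turn.

B: Then the geometry. Where does the breaking bond lie at the saddle points of the sample?

A: The sample has a 10th-percentile C3-H3 length of 1.35 Å at the transition states of the class, a median C3-H3 length of 1.39 Å and a 90th-percentile C3-H3 length of 1.57 Å.

B: And the card's values for our two bonds?

A: For the breaking bond, the class card's estimate of 1.39 Å for C3-H3 at the transition state, made without this reaction, came out exactly right. For the forming bond, the class card's estimate of 1.18 Å for N2-H3 at the transition state, made without this reaction, came out 0.01 Å too long.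

B: What are the lengths at this reaction's own saddle point?

A: The optimised structure has 1.17 Å for N2-H3 and 1.39 Å for C3-H3 at the transition state.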